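`O=[C:5]=[CH:7]Cl.CCO[CH:4]=[CH2:9]>>CCO[C@@H:4]1[C@@H:7](Cl)[C:5](=O)[CH2:9]1`

`O=[C:5]=[CH2:7].CCO[CH:4]=[CH2:9]>>CCO[CH:4]1[CH2:7][C:5](=O)[CH2:9]1`

The pair shown is made of two reactions of a single class: from left to right as drawn, a [2+2] cycloaddition of a ketene with an alkene to a cyclobutanone each time.

The single change between the two structures lies at C7: the chloro member bears a chlorine atom on C7 where the hydrogen member bears a hydrogen atom. The left-hand side of each member holds two molecules, a ketene with C7 double-bonded to C5 and an alkene with C4 double-bonded to C9 and an ethoxy group on C4. The right-hand side of each member holds one molecule, a cyclobutanone. Its ring has four atoms. Around the ring they run C4, C7, C5, C9. Two bonds form, C7-C4 and C5-C9, and these close the ring. C7-C5 drops to a single bond, and C9-C4 drops to a single bond. The changed group stands on C7 on both sides, an atom whose bonds change: on the left-hand side on the ketene carbon bonded to C5, on the right-hand side on a ring carbon bonded to C4 and C5.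

Lower means further towards the negative; at 1.0 kcal/mol or less apart, two reaction energies are too close to call; the reaction energies compared come from the single level B3LYP-D3(BJ)/def2-SVP, for the gas phase; the same structures, optimised at B3LYP-D3(BJ)/def2-SVP, are used for both kinds of energy, and the harmonic frequencies come from that level; a reaction energy is, for both members, the difference between the separate, relaxed molecules of the two sides, left-hand side subtracted from right-hand side; each free energy is that of ideal gases at 1 atm and 298.15 K; where two molecules become one, the free motion of two is traded for vibration in one, and the entropy so lost puts the reaction energy in free energy above the electronic one.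

In electronic energy, -32.3 kcal/mol is computed as the reaction energy of the chloro member, -22.8 kcal/mol as that of the hydrogen member; the difference comes to 9.5 kcal/mol, and the lower value belongs to the chloro member.

The chloro member has a reaction energy of -16.3 kcal/mol in free energy, the hydrogen member one of -7.3 kcal/mol: a difference of 9.0 kcal/mol, and the chloro member lies lower.

On paper, the hydrogen member's reaction forwards and the chloro member's backwards add up to an exchange, whose energy is the hydrogen member's reaction energy less the chloro member's.

As the kind of energy changes, the chloro member's reaction energy shifts by +16.0 kcal/mol, the hydrogen member's by +15.5 kcal/mol: the difference goes from +9.5 kcal/mol to +9.0 kcal/mol, a change of 0.5 kcal/mol.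

For this class the count runs over 45 pairs, which draw on 58 reactions: the median shift of a reaction energy is 17.1 kcal/mol in size, the median change of a difference 0.4 kcal/mol; eight in ten differences change by 0.6 kcal/mol or less; of 39 pairs with a lower member in electronic energy, that member is still the lower in free energy in 38, the other one in none, and the call is too close in 1; this pair is part of that count.

If a further pair from the class is to be judged, the difference in electronic energy serves as the estimate in free energy, to within 0.6 kcal/mol eight times out of ten; the lower member stays the lower in 38 of 39 pairs that can be ranked; for a single reaction energy the median shift is 17.1 kcal/mol, two times the difference's 0.4 kcal/mol or more; whether the harmonic treatment is right in itself, these counts do not say.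

The rule, applied to this pair, misses by 0.5 kcal/mol, within the 0.6 kcal/mol allowed; the chloro member stays the lower member, in electronic energy and in free energy.

How often such an estimate holds was counted on some computed cases of the class; for further cases it may hold less often.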